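Notes to self on the carbon dioxide loss from `C[Si](C)(C)[C:10]1=[CH:2][C@:7]2(F)[CH:5]=[CH:4][C@H:6]1[O:1][C:11]2=O`. Start with what is attached where. C7 is a bridgehead that carries the fluorine and is bonded to the lactone carbonyl carbon C11. C6 is the other bridgehead; it has a hydrogen and is bonded to the lactone oxygen O1. C10 bears the trimethylsilyl group and sits next to C6. In the step C7-C11 breaks and C6-O1 breaks. That sets free `O=C=O` and leaves the six carbons as the arene `C[Si](C)(C)c1cccc(F)c1`.

Before any number, the forecast. The forecaster reasoned that the cage, with its carbonyl forced into a bridge, would give way to a flat arene and a very stable small molecule. It therefore expected a strongly negative reaction energy. For the barrier, the forecaster thought that the two bridge bonds would have to stretch before the stabilisation of the new ring could be felt. It expected the carbon-carbon bond at the fluorinated bridgehead to be the costly one. The silyl group was thought to be mainly a spectator. Weighing these, the forecaster guessed a barrier of middling height.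

Convention for these notes: energies are given in electronic energy at ωB97M-V/def2-TZVP//B3LYP-D3(BJ)/def2-SVP in the gas phase, unless something else is named, and a barrier is counted from the reactant at its lowest located minimum. The calculation gives an 18.8 kcal/mol barrier in electronic energy above the reactant at its lowest located minimum at ωB97M-V/def2-TZVP//B3LYP-D3(BJ)/def2-SVP in the gas phase. On the height of the saddle point, the blind forecast of 27.0 kcal/mol for the barrier in electronic energy above the reactant at its lowest located minimum at ωB97M-V/def2-TZVP//B3LYP-D3(BJ)/def2-SVP in the gas phase was 8.2 kcal/mol too high. The blind forecast of -62.0 kcal/mol for the reaction energy in electronic energy between the separate, relaxed molecules of the two sides at ωB97M-V/def2-TZVP//B3LYP-D3(BJ)/def2-SVP in the gas phase was 17.4 kcal/mol too low.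

Now the same saddle point in other kinds of energy. With the vibrations in, going from electronic energy to electronic energy with zero-point energy at B3LYP-D3(BJ)/def2-SVP in the gas phase lowers the barrier, counted from the reactant at its lowest located minimum, by 1.6 kcal/mol. The enthalpy of activation is the difference in enthalpy between the transition state and the reactant, that is, the electronic energy plus zero-point and thermal terms. For it the computed frequencies yield a 17.3 kcal/mol barrier in enthalpy above the reactant at its lowest located minimum at ωB97M-V/def2-TZVP//B3LYP-D3(BJ)/def2-SVP in the gas phase. One kind further on stands a 16.9 kcal/mol barrier in free energy (harmonic, 1 atm) above the reactant at its lowest located minimum at ωB97M-V/def2-TZVP//B3LYP-D3(BJ)/def2-SVP in the gas phase. Treating the low modes differently leads to a 17.0 kcal/mol barrier in free energy (low modes after Grimme, 1 atm) above the reactant at its lowest located minimum at ωB97M-V/def2-TZVP//B3LYP-D3(BJ)/def2-SVP in the gas phase. With the other standard state the harmonic value comes out as a 16.9 kcal/mol barrier in free energy (harmonic, 1 M) above the reactant at its lowest located minimum at ωB97M-V/def2-TZVP//B3LYP-D3(BJ)/def2-SVP in the gas phase.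

Then the starting point of the count. There is one reactant molecule here, and the path has its own end point on that side, from which I find an 18.8 kcal/mol barrier in electronic energy above the minimum at the reactant end of the path at ωB97M-V/def2-TZVP//B3LYP-D3(BJ)/def2-SVP in the gas phase.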